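Read the drawing for what sits on the reacting atoms: `[H]/N=[C:5](\C)[NH:4]/[CH:1]=[CH:7]\O>>[H]/N=[C:5](\C)[CH:7](O)/[CH:1]=[N:4]/[H]`. Steps of two public data sets, computed anew, with the same pattern of forming, breaking and order-changing bonds between the same elements make up its class. C5 is the carbon of an amidine: it carries a methyl group, a double bond to an imine nitrogen with its own hydrogen, and a single bond to N4. N4 is the second nitrogen of that amidine; it bears one hydrogen and links C5 to C1. C1 bears one hydrogen and a double bond to C7. C7 bears one hydrogen and a hydroxyl group, and with the double bond to C1 that group makes up an enol. The reactant is therefore an enol with the amidine nitrogen N4 on its other alkene carbon. As drawn, it is an open chain with no formal charge.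

C5-C7 forms. N4-C5 breaks. In the same step, N4-C1 rises to a double bond and C7-C1 drops to a single bond. C5 therefore changes partner from N4 to C7, a shift across the three-atom chain of N4, C1 and C7. At the saddle point, the reacting atoms N4, C5, C7 and C1 form a ring of four atoms. The methyl group and the imine nitrogen stay on C5, and the hydroxyl group stays on C7. Each of N4, C1 and C7 bears one hydrogen on both sides of the arrow. The product has lost the enol and the amidine and holds two imines, one at C5 and one at C1, on either side of C7. That carbon now bears four different groups: its hydrogen, the hydroxyl group, C1 and C5.

Electronic energies in the gas phase, barriers from the minimum at the reactant end of the path; both levels on geometries from B3LYP-D3(BJ)/def2-SVP. From M06-2X/def2-TZVP to ωB97M-V/def2-TZVP this step's barrier goes from 65.9 kcal/mol to 64.5 kcal/mol: by -1.4 kcal/mol. Among the 196 steps of its class computed alike the median move is -1.6 kcal/mol; between -2.2 kcal/mol and 0.0 kcal/mol lie eight of ten: this step lies inside that span. The barrier at M06-2X/def2-TZVP with the class's median added came within 1.6 kcal/mol of the barrier at ωB97M-V/def2-TZVP in eight of ten or more of these steps: allow for as much on a next step of the class. On this step itself 65.9 kcal/mol with the median added gives 64.3 kcal/mol, 0.2 kcal/mol from the 64.5 kcal/mol at ωB97M-V/def2-TZVP: within that allowance; with nothing added the two barriers lie 1.4 kcal/mol apart; this step is itself among the 196 steps counted.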